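In `CC[n:8]1[n:1][c:3](-c2ccco2)[o:7][c:6]1=O>>CC[N-:8][N+:1]#[C:3]c1ccco1.O=[C:6]=[O:7]`, an ethyl group sits on N8 and a furan ring sits on C3, attached through the furan carbon next to the furan oxygen. The step drawn here, read from left to right, is a loss of carbon dioxide from a 1,3,4-oxadiazol-2(3H)-one to a nitrile imine. The reactant `CC[n:8]1[n:1][c:3](-c2ccco2)[o:7][c:6]1=O` is a neutral five-membered ring, running N8, N1, C3, O7, C6 and back to N8, with a double bond between N1 and C3 and a carbonyl oxygen outside the ring on C6. Two ring bonds break: C3-O7 and N8-C6. No bond forms between atoms that were unbonded in the reactant. The ring comes apart into two molecules. One is carbon dioxide, `O=[C:6]=[O:7]`, made up of C6, O7 and the carbonyl oxygen. C6-O7 rises to a double bond. The other is the open chain `CC[N-:8][N+:1]#[C:3]c1ccco1`, in which N8 carries the ethyl group and a formal negative charge, and N1 carries a formal positive charge. C3-N1 rises to a triple bond. C3 now has only two partners, N1 and the furan ring.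

The comparison is of electronic energies in the gas phase; both levels are run on one set of geometries, from B3LYP-D3(BJ)/def2-SVP; by reaction energy is meant the difference between the separate, relaxed molecules of the two sides. At B3LYP-D3(BJ)/def2-SVP this step's reaction energy is 45.8 kcal/mol; at B3LYP-D3(BJ)/def2-TZVP it is 38.2 kcal/mol, a shift of -7.6 kcal/mol. In this class, with 111 steps counted, the same change of level shifts the reaction energy by -7.5 kcal/mol in the median, by -7.9 kcal/mol to -6.9 kcal/mol in eight of ten; among those counted, this step lies inside that span. For a further step in this class, the class's rule gives its reaction energy at B3LYP-D3(BJ)/def2-TZVP as the one at B3LYP-D3(BJ)/def2-SVP less 7.5 kcal/mol, allowing 0.6 kcal/mol (how far the span above reaches from its median); it is the shift's spread that the margin measures: how near either level comes to the true value is another matter. Applied to this step, the rule turns 45.8 kcal/mol into 38.3 kcal/mol (less 7.5 kcal/mol), where B3LYP-D3(BJ)/def2-TZVP gives 38.2 kcal/mol, 0.1 kcal/mol away, inside the margin.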